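How far along its path from reactant to product does the saddle point of this step lie, and where does that place the step among its like?

At the reactant end of the path, before any bond has started to change, the molecule is `C=C([N-][N+]#Cc1ccccc1)c1c(F)c(F)c(F)c(F)c1F`. The whole step as drawn, with labels on the reacting atoms, is `Fc1c(F)c(F)c([C:7](=[CH2:3])[N-:9][N+:5]#[C:2]c2ccccc2)c(F)c1F>>Fc1c(F)c(F)c([C:7]2=[N:9][N:5]=[C:2](c3ccccc3)[CH2:3]2)c(F)c1F`. As drawn, from left to right, this step is a 1,5-electrocyclisation of an N-vinyl nitrile imine.

Read the reactant along its chain of five atoms. C3 is a terminal methylene carbon, with two hydrogens and a double bond to C7. C7 carries a pentafluorophenyl group and is joined by a single bond to N9. N9 bears a formal negative charge and is bonded to N5, which bears a formal positive charge. N5 is joined by a triple bond to C2, and C2 carries a plain phenyl group. The two nitrogens have no substituent of their own. Fluorine atoms fill all five free positions of the aryl ring on C7, two of them on the ring carbons next to the one bonded to C7. The phenyl group on C2 has hydrogens at all its free positions.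

The product is `Fc1c(F)c(F)c([C:7]2=[N:9][N:5]=[C:2](c3ccccc3)[CH2:3]2)c(F)c1F`. It holds a five-membered ring of C7, N9, N5, C2 and C3, and it carries no formal charge as drawn.

C2 and C3, the two ends of the chain, are the atoms that join: C2-C3 forms, and it is the one new bond of the step. No bond is drawn as breaking. Three bonds change their order. N9-C7 rises to a double bond. C7-C3 drops to a single bond. C2-N5 drops from the triple bond of the reactant to a double bond. The nitrogen-nitrogen bond is drawn single on both sides.

In the product, C7 keeps its pentafluorophenyl group and C2 keeps its phenyl group, and these two ring carbons stand on either side of C3, which keeps its two hydrogens as the methylene group of the ring. The question for the path is how far C2-C3, the forming bond between these two carbon atoms, has come at the saddle point.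

How far a bond has come means the share that it has made of its change in Wiberg bond order between the path's two ends; energies are electronic, at B3LYP-D3(BJ)/def2-SVP, in the gas phase, counted from the minimum at the reactant end of the path. This step's barrier is 17.7 kcal/mol and its reaction energy -41.1 kcal/mol. At the saddle point C2-C3 measures 2.39 Å (bond order 0.32). The forming bond has come 27% of its way at the saddle point; the 104 steps of its class computed alike show a median of 26%, eight of ten between 25% and 28%: this step lies at the upper edge of that span, within a point of its end. Cut in two at their median reaction energy, -39.9 kcal/mol, these steps stand so: the more downhill half has its saddle points at a median of 26%, the other half at 27%: within a point of each other: in this class the two halves do not part; this step is of the more downhill half. Over 154 classes computed alike the classes' saddle points lie at a median of 26% in the most downhill third of the classes, by their median reaction energies (-108.0 kcal/mol to -35.0 kcal/mol), of 39% in the middle third and of 51% in the third at the uphill end (-10.0 kcal/mol to +38.3 kcal/mol); this step's class, at -39.9 kcal/mol, stands in the first third; for related steps textbooks know this direction, the more downhill the earlier the saddle point, as the Hammond postulate. Within 2 points of the median of this step's class: there lie eight of ten or more of its steps, and so much a next step of the class has to allow for. On the same geometries the more reliable ωB97M-V/def2-TZVP gives this step a reaction energy of -49.9 kcal/mol. At ωB97M-V/def2-TZVP the median reaction energy for this step's class would be about -51 kcal/mol in place of -39.9 kcal/mol.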